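`COC(=O)[C:9]1=[CH:4][C@@H:5]2[C@@H]([N+](=O)[O-])[C@H](C)[C@H:8]1[O:1][C:6]2=O`

Look at C5-C6 and C8-O1 in this step: `COC(=O)[C:9]1=[CH:4][C@@H:5]2[C@@H]([N+](=O)[O-])[C@H](C)[C@H:8]1[O:1][C:6]2=O>>COC(=O)[C:9]1=[CH:8][C@@H](C)[C@H]([N+](=O)[O-])[CH:5]=[CH:4]1.O=[C:6]=[O:1]`. What happens to them? Both of these bonds break, and no new bond forms between separate atoms. C6 leaves with O1 as carbon dioxide. Now read the ring that stays behind, along with the departing fragment: C5-C4 rises to a double bond, C9-C8 rises to a double bond, C4-C9 drops to a single bond, and O1-C6 rises to a double bond.

The step drawn here, read from left to right, is a retro-Diels-Alder loss of carbon dioxide from the bicyclic adduct of a 2-pyrone and an alkene.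

So what is open? How high is the barrier of this step? And when you quote that barrier, which number do you mean: what kind of energy, counted from where?

We need one convention before any energy: barriers are counted from the reactant at its lowest located minimum; unless something else is named they are given in electronic energy, in the gas phase, at ωB97M-V/def2-TZVP//B3LYP-D3(BJ)/def2-SVP. On that footing, the saddle point carries a barrier in electronic energy above the reactant at its lowest located minimum at ωB97M-V/def2-TZVP//B3LYP-D3(BJ)/def2-SVP in the gas phase that comes to 38.9 kcal/mol.

That is the bare electronic energy, so let us walk through the other kinds one at a time. The next stop is a barrier in electronic energy with zero-point energy above the reactant at its lowest located minimum at ωB97M-V/def2-TZVP//B3LYP-D3(BJ)/def2-SVP in the gas phase that comes to 36.2 kcal/mol. Then comes a barrier in enthalpy above the reactant at its lowest located minimum at ωB97M-V/def2-TZVP//B3LYP-D3(BJ)/def2-SVP in the gas phase that comes to 36.6 kcal/mol. Stay with enthalpy a moment: going from electronic energy to enthalpy at B3LYP-D3(BJ)/def2-SVP in the gas phase lowers the barrier, counted from the reactant at its lowest located minimum, by 2.3 kcal/mol.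

What is a free energy of activation? It is the gap between the transition state and the starting minimum, the quantity that enters the rate of a step. Here you find a barrier in free energy (harmonic, 1 atm) above the reactant at its lowest located minimum at ωB97M-V/def2-TZVP//B3LYP-D3(BJ)/def2-SVP in the gas phase that comes to 36.1 kcal/mol.

Can you still vary the treatment? You can, in two ways. Take the low modes first, and you have a barrier in free energy (low modes after Grimme, 1 atm) above the reactant at its lowest located minimum at ωB97M-V/def2-TZVP//B3LYP-D3(BJ)/def2-SVP in the gas phase that comes to 35.9 kcal/mol. Now go back and change the standard state alone, which brings a barrier in free energy (harmonic, 1 M) above the reactant at its lowest located minimum at ωB97M-V/def2-TZVP//B3LYP-D3(BJ)/def2-SVP in the gas phase that comes to 36.1 kcal/mol. Make both choices, and the calculation arrives at a barrier in free energy (low modes after Grimme, 1 M) above the reactant at its lowest located minimum at ωB97M-V/def2-TZVP//B3LYP-D3(BJ)/def2-SVP in the gas phase that comes to 35.9 kcal/mol.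

From where have we been counting? All of these start at the reactant at its lowest located minimum. The minimum at the reactant end of the path is a starting point of its own. Counted from there, the saddle point carries a barrier in electronic energy above the minimum at the reactant end of the path at ωB97M-V/def2-TZVP//B3LYP-D3(BJ)/def2-SVP in the gas phase that comes to 38.4 kcal/mol.

Where does the step lead?

The step shows a reaction energy of -10.5 kcal/mol in electronic energy between the minima at the two ends of the path at B3LYP-D3(BJ)/def2-SVP in the gas phase.

The step has a reaction energy of -8.0 kcal/mol in electronic energy between the minima at the two ends of the path at ωB97M-V/def2-TZVP//B3LYP-D3(BJ)/def2-SVP in the gas phase.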